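`[CH2:8]=[S+:2][O-:3].c1cc(C[C:4]#[CH:9])co1`

Let's start with the bonds you have to make, C8-C4 and O3-C9, and read them off the reaction as drawn: `[CH2:8]=[S+:2][O-:3].c1cc(C[C:4]#[CH:9])co1>>c1cc(C[C:4]2=[CH:9][O:3][S:2][CH2:8]2)co1`. Does anything have to break? In the drawing no bond breaks outright; what you see instead are bonds that lose multiplicity. C8-S2 is double on the left and drops to a single bond on the right. C4-C9 is triple on the left and double on the right.

As drawn, from left to right, this step is a 1,3-dipolar cycloaddition of a sulfine (a thiocarbonyl oxide) to an alkyne.

Now take the two molecules one at a time. The small one is a chain of three heavy atoms: C8 carries two hydrogens and is doubly bonded to S2, S2 bears the formal positive charge, and O3, at the other end, bears the formal negative charge. The second molecule is an alkyne with one hydrogen on C9, while C4 carries a methylene group that links it to a furan ring. So the two ends of the chain have to reach the two alkyne carbons, with C8 going to C4 and O3 going to C9.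

Now count the new ring in the product: it has five atoms. Inside it, S2 sits between O3 and C8, and the double bond runs between C4 and C9. C4 still carries the methylene group, and C9 keeps its hydrogen. You can read off the formal charges as well: in the product neither S2 nor O3 carries one.

So much for the drawing; now let's walk along the path from the reactant end. For the numbers, energies are given in electronic energy at B3LYP-D3(BJ)/def2-SVP in the gas phase and a barrier is counted from the complex of the two partners, unless something else is named. Bond orders are Wiberg bond orders in the IAO basis. The path has a single stage.

Keep your eye on C8 and C4, and on O3 and C9. 25% of the way along the stretch of the path in which the bonds change, the electronic energy at B3LYP-D3(BJ)/def2-SVP in the gas phase lies 18.0 kcal/mol above the complex of the two partners; C8-C4 measures 2.31 Å (bond order 0.22), O3-C9 measures 2.31 Å (0.18).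

Where does the transition state lie? The transition state is reached at 36% of the stretch of the path in which the bonds change.

How far have the two forming bonds come there? At the transition state the two forming bonds stand, on average, at 32% of their change in bond order; under 40% counts as early and over 60% as late, so it is early; the per cent of the stretch measures something else, the place on the way.

And how high is the barrier? The calculation gives a barrier that comes to 19.9 kcal/mol in electronic energy above the complex of the two partners at B3LYP-D3(BJ)/def2-SVP in the gas phase. Right beside it stands a barrier that comes to 27.7 kcal/mol in electronic energy above the complex of the two partners at ωB97M-V/def2-TZVP//B3LYP-D3(BJ)/def2-SVP in the gas phase.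

Now look again at C8-C4 and O3-C9. 52% of the way along the stretch of the path in which the bonds change, the electronic energy at B3LYP-D3(BJ)/def2-SVP in the gas phase lies 14.5 kcal/mol above the complex of the two partners; C8-C4 measures 1.96 Å (bond order 0.63), O3-C9 measures 2.06 Å (0.51).

The path goes on beyond the point at 52% of that stretch: the energy there is still 72.9 kcal/mol above the minimum at the product end of the path. The step as a whole has a -58.4 kcal/mol reaction energy in electronic energy between the minima at the two ends of the path at B3LYP-D3(BJ)/def2-SVP in the gas phase. Oxidised sulfur needs a larger basis than def2-SVP. B3LYP-D3(BJ)/def2-SVP puts this step's reaction energy too low: on the same geometries ωB97M-V/def2-TZVP gives -47.3 kcal/mol.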